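The ring of atoms in which the bonds change exists at the saddle point of the reaction `COC(OC)/[CH:9]=[CH:7]\[O:4][CH2:2][C:8]#[CH:3]>>COC(OC)[C@@H:9]([CH:3]=[C:8]=[CH2:2])[CH:7]=[O:4]`, and its six atoms are C9, C7, O4, C2, C8 and C3. The step drawn here, read from left to right, is a propargyl Claisen-type [3,3]-sigmatropic rearrangement to an allene.

The reactant is an ether whose oxygen, O4, has two carbon neighbours. On one side stands C7, which is double-bonded to C9. On the other side stands the methylene carbon C2, which carries the alkyne C8-C3. Read from one end to the other, the reacting atoms form an open chain in the reactant, with C9 and C3 as its two ends and O4-C2 as its middle bond. C3 is the terminal alkyne carbon and bears one hydrogen. C8 bears no hydrogen, C2 bears two, and C7 bears one. C9 bears one hydrogen and the dimethoxymethyl group, whose carbon carries two methoxy groups. This group is the one substituent beyond hydrogen on the reacting atoms, and its two oxygens stand outside the set of reacting atoms.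

Across the arrow, C9-C3 forms and joins the two ends of the chain. O4-C2 breaks at the middle of the chain. The remaining bonds of the chain change their order. C7-O4 rises to a double bond, so that C7 and O4 become the aldehyde group of the product. C9-C7 drops to a single bond. C2-C8 rises to a double bond, and C8-C3 goes from a triple bond to a double bond. C3, C8 and C2 thereby make up an allene, with C8 at its centre, C2 as its methylene end and C3 bearing its one hydrogen. In the product, C9 carries four different groups: a hydrogen, the dimethoxymethyl group, the aldehyde carbon C7 and the allene carbon C3. It is drawn as a single stereocentre. The product is thus an aldehyde and an allene in one molecule, with the dimethoxymethyl group still on C9.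

A bond's progress is the share made of its change in Wiberg bond order from end to end of the path; the energies, electronic, in the gas phase, at B3LYP-D3(BJ)/def2-SVP, count from the minimum at the reactant end of the path. This step's barrier is 25.7 kcal/mol and its reaction energy -24.5 kcal/mol. The saddle point in numbers: C9-C3 2.21 Å (bond order 0.32) and O4-C2 1.79 Å (bond order 0.53). The 150 steps of its class, computed alike, have a median of 39% for how far the two forming and breaking bonds have come at the saddle point, and eight of ten lie between 32% and 40%; here it is 38% on the mean: this step lies inside that span. Up to a reaction energy of -23.1 kcal/mol, their median, these steps make up the more downhill half, with saddle points at a median of 37%; the other half at 40%: in this class the bonds have come less far at the saddle points of the more downhill steps; this step is of the more downhill half. Beside two other classes computed alike, from the most downhill on, each with its median reaction energy and the median of how far the bonds have come at its saddle points: a 1,3-dipolar cycloaddition of an azomethine ylide to an alkene, 259 steps: -43.0 kcal/mol, 27%; this step's class, 150 steps: -23.1 kcal/mol, 39%; a 1,3-silyl shift of an allylsilane, 151 steps: +4.1 kcal/mol, 51%. Within 7 points of the median of this step's class: there lie eight of ten or more of its steps, and so much a next step of the class has to allow for; less far the more downhill that next step is.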